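What stands on the reacting atoms? In `CC(=O)[C:6]#[N+:5][O-:4]` the carbon C6 carries an acetyl group and is joined through N5 to the terminal oxygen O4, which bears the formal negative charge beside a positive N5. In `CC(C)(C)[C:7]#[CH:3]` the carbon C7 carries a tert-butyl group, while C3 has only a hydrogen.

Which bonds must change to reach `CC(=O)[c:6]1[n:5][o:4][cH:3][c:7]1C(C)(C)C`? C6-C7 forms and O4-C3 forms, so a ring closes. The reacting atoms form a ring of five atoms at the transition state. In the product the acetyl group and the tert-butyl group stand on neighbouring ring carbons.

How high would one guess the climb to be? The forecaster reasoned that the acetyl group makes the dipole a more electrophilic partner. It reasoned that the alkyne can respond to this, so that the barrier should lie in the usual range for additions of this kind. The tert-butyl group on C7 was expected to add something to the barrier.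

What should the step release? The forecaster expected a strongly negative reaction energy because two pi bonds are traded for two sigma bonds. It thought that the new ring and its conjugation with the acetyl group would add stabilisation. The two neighbouring substituents were expected to take some of it back.

An energy needs a convention, and what follows is electronic energy at ωB97M-V/def2-TZVP on geometries from B3LYP-D3(BJ)/def2-SVP in the gas phase wherever nothing else is named, with each barrier counted from the separated molecules. For this saddle point the calculation finds a barrier in electronic energy above the separated molecules at ωB97M-V/def2-TZVP//B3LYP-D3(BJ)/def2-SVP in the gas phase that comes to 15.2 kcal/mol. The blind forecast of 15.0 kcal/mol for the barrier in electronic energy above the separated molecules at ωB97M-V/def2-TZVP//B3LYP-D3(BJ)/def2-SVP in the gas phase lies 0.2 kcal/mol under the calculated value and counts as a hit.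

On the product side stands a -85.8 kcal/mol reaction energy in electronic energy between the separate, relaxed molecules of the two sides at ωB97M-V/def2-TZVP//B3LYP-D3(BJ)/def2-SVP in the gas phase. As to this quantity, the blind forecast of -70.0 kcal/mol for the reaction energy in electronic energy between the separate, relaxed molecules of the two sides at ωB97M-V/def2-TZVP//B3LYP-D3(BJ)/def2-SVP in the gas phase lies 15.8 kcal/mol over the calculated value.

From where else can the climb be counted? The two partners form a complex on their way, and this second zero yields a barrier in electronic energy above the complex of the two partners at ωB97M-V/def2-TZVP//B3LYP-D3(BJ)/def2-SVP in the gas phase that comes to 20.2 kcal/mol.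

What do other levels make of the same geometries? Set side by side, with the saddle point and the minima on both sides kept as optimised at B3LYP-D3(BJ)/def2-SVP, the barrier in electronic energy above the separated molecules in the gas phase comes to 9.8 kcal/mol at B3LYP-D3(BJ)/def2-SVP, 7.5 kcal/mol at B3LYP-D3(BJ)/6-31G(d), 13.5 kcal/mol at M06-2X/6-31G(d), 13.3 kcal/mol at PBE0-D3(BJ)/def2-TZVP and 15.2 kcal/mol at ωB97M-V/def2-TZVP.

What does a surrounding medium do? For toluene, going from the gas phase to the SMD (solvation model based on density) continuum model of toluene at B3LYP-D3(BJ)/def2-SVP, in electronic energy, raises the barrier, counted from the separated molecules, by 2.4 kcal/mol. For acetonitrile, going from the gas phase to the SMD (solvation model based on density) continuum model of acetonitrile at B3LYP-D3(BJ)/def2-SVP, in electronic energy, raises the barrier, counted from the separated molecules, by 3.1 kcal/mol.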